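`Cc1cccc([C:7](C)=[O+:3][BH-:6](C)C)c1`

H6-C7 and B6-H6 are the two bonds at stake, one to make and one to break, in this step: `Cc1cccc([C:7](C)=[O+:3][BH-:6](C)C)c1>>Cc1cccc([C@@H:7](C)[O:3][B:6](C)C)c1`. The reactant is a ketone whose oxygen O3 is bound to a dimethylborane unit. O3 carries a formal plus charge and is drawn double-bonded to C7; B6 carries a formal minus charge and has four bonds, to O3, to H6 and to two methyl groups. C7 has two substituents besides O3: a methyl group and a benzene ring. That ring has a methyl group of its own, in the meta position relative to C7. The hydrogen H6 is on boron, and C7, the carbon it goes to, is two bonds away from B6 through O3. In the step H6 shifts across: B6-H6 breaks, H6-C7 forms and C7-O3 drops to a single bond. The product is a neutral boron compound: C7 is now a stereocentre bearing the former H6, drawn with one configuration, and B6 has three bonds, with both formal charges gone.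

For this reaction's class there is a card (the numbers of one class's reactions, counted together), made from 33 reactions that we computed ourselves; as drawn, each is a hydride shift from boron to carbon in the Lewis adduct of a borane and a carbonyl compound; all of them start from the adduct of an aldehyde whose formyl group stands on a saturated carbon or an aromatic ring, or a ketone, and borane or dimethylborane, and have their barrier counted from that adduct, not from the free reactants. A barrier counts from the minimum at the reactant end of the path; all energies are electronic, at ωB97M-V/def2-TZVP//B3LYP-D3(BJ)/def2-SVP in the gas phase. With 13.2 kcal/mol as their median, eight of ten of the card's barriers fall between 10.3 kcal/mol and 14.2 kcal/mol. As an estimate for a member left out, the median of the others has a mean absolute error of 1.3 kcal/mol; for 82% of the members it lies within two kcal/mol. Without this reaction in the count the card's median, its estimate, is 13.3 kcal/mol. This reaction's calculated barrier is 11.9 kcal/mol. That lies inside the span of the card's middle eight tenths. The estimate stands 1.4 kcal/mol too high, which is about as large as the 1.3 kcal/mol that the card errs by on the mean. At the saddle point, in eight of ten of the card's reactions H6-C7 measures between 1.92 Å and 2.11 Å; the card's estimate is 1.99 Å, the calculated length 1.92 Å; in eight of ten of the card's reactions B6-H6 measures between 1.24 Å and 1.26 Å; the card's estimate is 1.25 Å, the calculated length 1.27 Å.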